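`O=C1CC[N+:5](=[CH2:8])[N-:2]1.C1CC([CH:7]=[CH2:6])C1`

Two new bonds have to be made here, C8-C6 and N2-C7, and nothing has to be broken outright. C8-N5 drops to a single bond, and C6-C7 drops to a single bond. The reaction as drawn is `O=C1CC[N+:5](=[CH2:8])[N-:2]1.C1CC([CH:7]=[CH2:6])C1>>O=C1CC[N:5]2[CH2:8][CH2:6][C@@H:7](C3CCC3)[N:2]12`. As drawn, from left to right, this step is a 1,3-dipolar cycloaddition of an azomethine imine to an alkene.

Start with the left-hand partner. It is a five-membered ring with a carbonyl group and two neighbouring nitrogens. N5 carries the positive charge and the double bond to the methylene carbon C8. N2 carries the negative charge and is bonded to the carbonyl carbon. The right-hand partner is an alkene with a cyclobutyl group: C6 is its methylene end, and C7 is the carbon that bears the cyclobutyl group.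

Joining C8 to C6 and N2 to C7 puts all the atoms of both partners into one molecule. The new ring runs through N5, C8, C6, C7 and N2, and the cyclobutyl group ends up on the carbon bonded to N2. C7 is a stereocentre in the product as drawn, and the formal charges on N5 and N2 are gone. The drawn product has two five-membered rings that share the nitrogen-nitrogen bond. The transition state found by the calculation has the exo shape.

For the numbers that come now, unless something else is named, an energy here is an electronic energy at B3LYP-D3(BJ)/def2-SVP in the gas phase and a barrier is counted from the complex of the two partners. Likewise, the charges are IAO charges and the bond orders are of Wiberg's kind, in the IAO basis.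

The atoms to watch are C8 and C6, N2 and C7. 2% into the stretch of the path in which the bonds change, the electronic energy at B3LYP-D3(BJ)/def2-SVP in the gas phase stands at 3.4 kcal/mol above the complex of the two partners; C8-C6 is 2.79 Å long (bond order 0.06), N2-C7 is 2.71 Å long (0.05).

How high is the barrier to forming C8-C6 and N2-C7? The calculation gives a barrier of 10.0 kcal/mol in electronic energy above the complex of the two partners at B3LYP-D3(BJ)/def2-SVP in the gas phase. Beside it stands a barrier of 13.9 kcal/mol in electronic energy above the complex of the two partners at ωB97M-V/def2-TZVP//B3LYP-D3(BJ)/def2-SVP in the gas phase.

Where does the transition state lie as C8-C6 and N2-C7 form? 42% of the stretch of the path in which the bonds change lies before the transition state. The two forming bonds have made 32% of their change in bond order at the transition state, on average: by that measure (under 40% early, over 60% late) it is early; where it lies on the way, in per cent of the stretch, is another measure. The path has a single stage.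

Now look at C8-C6 and N2-C7 again. 76% into the stretch of the path in which the bonds change, the electronic energy at B3LYP-D3(BJ)/def2-SVP in the gas phase stands at 8.2 kcal/mol below the complex of the two partners; C8-C6 is 1.60 Å long (bond order 0.93), N2-C7 is 1.99 Å long (0.64).

At 76% of that stretch the path is not yet at its end: the energy there lies 28.6 kcal/mol above the minimum at the product end of the path. The whole step carries a reaction energy of -36.8 kcal/mol in electronic energy between the minima at the two ends of the path at B3LYP-D3(BJ)/def2-SVP in the gas phase.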